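Start with what is drawn. The tert-butyl member is `CC(C)(C)[C@H]1C[C@H:8]2[N:6]=[N:7][C@@H:1]1[CH:3]=[N:4]2`, and the trifluoromethyl member is `FC(F)(F)[C@@H]1C[C@@H:8]2[N:6]=[N:7][C@H:1]1[CH:3]=[N:4]2`. In both, C1 and C8 are the bridgeheads, and N6 and N7 bridge them through a double bond. The varied group stands on a ring carbon bonded directly to C1. That puts it next to a reacting atom and on none of the reacting atoms itself. A methylene carbon links the group's carbon to C8. Everything else in the two molecules is the same.

The drawn reaction is the same in both members, here with the tert-butyl group: `CC(C)(C)[C@H]1C[C@H:8]2[N:6]=[N:7][C@@H:1]1[CH:3]=[N:4]2>>CC(C)(C)[C@H]1C[CH:8]=[N:4][CH:3]=[CH:1]1.[N:7]#[N:6]`. C1-N7 breaks and N6-C8 breaks, and N6 and N7 leave as dinitrogen, `N#N`. C1-C3 and C8-N4 rise to double bonds, and N4-C3 drops to a single bond.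

From the structures alone, the group would act only from its seat beside C1. The forecaster expected the tert-butyl group to be pressed against the bridge in the reactant and expected that pressure to ease as the framework flattens. That should lower its barrier a little. The forecaster reasoned that the trifluoromethyl group would pull electrons out of C1 and would offer no such relief, which should raise its barrier slightly. The forecaster concluded that the two barriers would lie close together and that the tert-butyl member would have the lower one.

Energies are given in electronic energy at ωB97M-V/def2-TZVP//B3LYP-D3(BJ)/def2-SVP in the gas phase, unless something else is named, and a barrier is counted from the reactant at its lowest located minimum. The blind forecast that the tert-butyl member would have the lower barrier does not hold: the barrier in electronic energy above the reactant at its lowest located minimum at ωB97M-V/def2-TZVP//B3LYP-D3(BJ)/def2-SVP in the gas phase for the tert-butyl member, 12.9 kcal/mol, is higher than that for the trifluoromethyl member, 11.5 kcal/mol. On the size of the gap, the blind forecast of 1.3 kcal/mol for the gap by which the tert-butyl member would lie below the other, both barriers taken in electronic energy above the reactant at its lowest located minimum at ωB97M-V/def2-TZVP//B3LYP-D3(BJ)/def2-SVP in the gas phase, came out 2.7 kcal/mol too large. Between the two members, the barrier in electronic energy above the reactant at its lowest located minimum at ωB97M-V/def2-TZVP//B3LYP-D3(BJ)/def2-SVP in the gas phase of the trifluoromethyl member lies 1.4 kcal/mol below that of the tert-butyl member.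

Now the two transition states. The bond to ask about at once is C1-N7, on the carbon beside the group. Then comes N6-C8, at the other bridgehead. The bond orders are of Wiberg's kind, in the IAO basis, at B3LYP-D3(BJ)/def2-SVP. Across the pair, the two members are about the same in the C1-N7 distance, the share of its change in bond order that C1-N7 has made and the share of its change in bond order that N6-C8 has made, all at the transition state.

What is left to compare is N6-C8, and the calculation has an N6-C8 distance of 1.81 Å at the transition state of the tert-butyl member against an N6-C8 distance of 1.78 Å at the transition state of the trifluoromethyl member. Within the tert-butyl structure, N6-C8 at the transition state of the tert-butyl member, 1.81 Å, is shorter than C1-N7, 1.88 Å, and C1-N7 and N6-C8 are about equally far along at the transition state of the tert-butyl member. Within the other structure, C1-N7 at the transition state of the trifluoromethyl member, 1.88 Å, is longer than N6-C8, 1.78 Å.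

What stays behind in each case is a six-membered ring, `CC(C)(C)[C@@H]1C=CN=CC1` from the tert-butyl member and `FC(F)(F)[C@H]1C=CN=CC1` from the trifluoromethyl member. For the end of the step, the reaction energy in electronic energy between the separate, relaxed molecules of the two sides at ωB97M-V/def2-TZVP//B3LYP-D3(BJ)/def2-SVP in the gas phase for the trifluoromethyl member, -36.0 kcal/mol, is lower than that for the tert-butyl member, -34.1 kcal/mol. A final look at the barriers, now from the method that gave the geometries: the barrier in electronic energy above the reactant at its lowest located minimum at B3LYP-D3(BJ)/def2-SVP in the gas phase for the trifluoromethyl member, 7.7 kcal/mol, is lower than that for the tert-butyl member, 9.3 kcal/mol.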